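Take the step as drawn: `c1ccc([C:5]#[N+:6][CH2-:3])cc1.c1cc([C:8]#[CH:7])co1>>c1ccc([C:5]2=[N:6][CH2:3][C:8](c3ccoc3)=[CH:7]2)cc1`. A phenyl ring sits on C5, and C5 is joined to N6, which carries the methylene end C3. C3 bears the formal negative charge and N6 the formal positive one. In the alkyne, a furan ring sits on C8, joined through a ring carbon that is bonded to no oxygen, and C7 carries a hydrogen.

As drawn, from left to right, this step is a 1,3-dipolar cycloaddition of a nitrile ylide to an alkyne.

Two bonds form: C5-C7 and C3-C8. As drawn, the methylene end C3 meets C8, the carbon with the furan ring, and C5, the carbon with the phenyl ring, meets C7. The product holds a five-membered ring with a nitrogen in it, and the phenyl and furan rings stay on as its substituents.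

What has to be known before anyone quotes a barrier for this step? Is there one number for this saddle point, or several? From what zero is it counted, with which method, and in which medium?

One convention has to be fixed at the outset: barriers are counted from the separated molecules; unless something else is named they are given in electronic energy, in the gas phase, at ωB97M-V/def2-TZVP//B3LYP-D3(BJ)/def2-SVP. On that footing the calculation finds a barrier in electronic energy above the separated molecules at ωB97M-V/def2-TZVP//B3LYP-D3(BJ)/def2-SVP in the gas phase that comes to 9.2 kcal/mol.

Is the pair of separated molecules the sole possible start? The two partners also form a complex at the reactant end of the path, and that minimum is a starting point of its own. The count from there yields a barrier in electronic energy above the complex of the two partners at ωB97M-V/def2-TZVP//B3LYP-D3(BJ)/def2-SVP in the gas phase that comes to 12.8 kcal/mol.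

How far apart do the two zeros lie at the level of the geometries? Counted from the complex of the two partners the barrier in electronic energy at B3LYP-D3(BJ)/def2-SVP in the gas phase is 4.6 kcal/mol higher than counted from the separated molecules. The depth of the complex is no sharp number here: in a double-zeta basis close partners borrow each other's basis functions, and that lowers both the complex and the transition state by a few kcal/mol against the separated molecules.

Now keep the zero at the separated molecules and change the method. What does each method give for the same structures? On the geometries optimised at B3LYP-D3(BJ)/def2-SVP, the saddle point's and those of the minima on both sides, the barrier in electronic energy above the separated molecules in the gas phase comes to 5.9 kcal/mol at B3LYP-D3(BJ)/def2-SVP, 9.5 kcal/mol at M06-2X/def2-TZVP, 9.4 kcal/mol at ωB97X-D/6-311+G(d,p) and 9.2 kcal/mol at ωB97M-V/def2-TZVP.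

How large is each step away from the level that produced the geometries? Set against B3LYP-D3(BJ)/def2-SVP, M06-2X/def2-TZVP//B3LYP-D3(BJ)/def2-SVP raises the barrier, counted from the separated molecules, by 3.6 kcal/mol, both in electronic energy in the gas phase. The remaining comparison runs the same way: set against B3LYP-D3(BJ)/def2-SVP, ωB97X-D/6-311+G(d,p)//B3LYP-D3(BJ)/def2-SVP raises the barrier, counted from the separated molecules, by 3.5 kcal/mol, both in electronic energy in the gas phase.

One question is left open on the barrier: does a surrounding continuum move it? One solvent comes in two models: going from the gas phase to a conductor-like polarizable continuum model of acetonitrile at B3LYP-D3(BJ)/def2-SVP, in electronic energy, raises the barrier, counted from the separated molecules, by 1.4 kcal/mol, and going from the gas phase to the SMD (solvation model based on density) continuum model of acetonitrile at B3LYP-D3(BJ)/def2-SVP, in electronic energy, raises the barrier, counted from the separated molecules, by 1.5 kcal/mol. A second solvent also comes in two models: going from the gas phase to a conductor-like polarizable continuum model of toluene at B3LYP-D3(BJ)/def2-SVP, in electronic energy, moves the barrier, counted from the separated molecules, by 0.7 kcal/mol, which counts as about the same, and going from the gas phase to the SMD (solvation model based on density) continuum model of toluene at B3LYP-D3(BJ)/def2-SVP, in electronic energy, raises the barrier, counted from the separated molecules, by 1.3 kcal/mol.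

Where does the step lead once the ring has closed? The path carries a -89.6 kcal/mol reaction energy in electronic energy between the minima at the two ends of the path at B3LYP-D3(BJ)/def2-SVP in the gas phase. The step shows a -93.3 kcal/mol reaction energy in electronic energy between the minima at the two ends of the path at ωB97M-V/def2-TZVP//B3LYP-D3(BJ)/def2-SVP in the gas phase.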